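I look at the drawn step: `c1(oc(cc1C(=O)/[CH:3]=[CH:7]/c1ccc(CC)o1)C)C.[CH:9]1[CH:8]=[CH:1]C[CH:2]=1.C1(NC(Nc2cc(C(F)(F)F)cc(C(F)(F)F)c2)=S)CCCCC1>>c1cc([C@@H:7]2[C@@H:2]3C[C@@H:1]([CH:8]=[CH:9]3)[C@H:3]2C(c2cc(oc2C)C)=O)oc1CC.FC(F)(F)c1cc(cc(C(F)(F)F)c1)NC(NC1CCCCC1)=S`. Two bonds have to form: C7-C2 and C3-C1. No pair of bonded atoms comes apart. C7-C3 drops to a single bond. C2-C9 drops to a single bond, and so does C8-C1. C9-C8 turns into a double bond. This is a Diels-Alder reaction of an unsaturated carbonyl compound with a thiourea beside it.

Now the neighbours. C7 carries a furan ring with an ethyl group. C3 carries the carbonyl carbon, and that carbon bears a second furan ring with two methyl groups. C1 and C2 are both joined to the methylene carbon of the cyclopentadiene. The aryl cyclohexyl thiourea stands on both sides of the arrow, drawn unchanged. The two alkene carbons of the substrate carry different groups, so I have to ask about each new bond separately. Both geometries and energies come from the neural network potential OrbMol v2. The potential stands in for ωB97M-V/def2-TZVPD. A small network trained on similar steps at the potential's target DFT level corrected both geometries and energies.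

Do C7-C2 and C3-C1 have the same length at the transition state? Which is the shorter of the two there? C7-C2 at the transition state, 2.05 Å, is shorter than C3-C1, 2.40 Å. I set the product beside it, with C7-C2 of length 1.57 Å at the product end and C3-C1 measuring 1.58 Å at the path's end.

Next question: how far has each bond changed? The bond orders are of Wiberg's kind, taken from GFN2-xTB. Back at the saddle point, the two new bonds carry a bond order of 0.40 for C7-C2 at the saddle and a bond order of 0.22 for C3-C1. The alkene of the substrate shows a bond order of 1.36 for C7-C3. Around the cyclopentadiene ring I count a bond order of 1.40 for C2-C9, a bond order of 1.40 for C9-C8 and a bond order of 1.50 for C8-C1.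

Now I turn to energy: gas-phase electronic energy is meant, counted from the starting minimum; in that minimum the molecules lie together as one complex. How high is the climb? The calculation returns an 18.5 kcal/mol barrier. Where does the step finish? I note an energy of reaction of -16.9 kcal/mol, between the minima at either end, where the products stay together as one complex. The start is one located arrangement of the partners, in one conformer, which need not be the lowest. Not drawn is a hydrogen bond at all three points, from a hydrogen on nitrogen of the aryl cyclohexyl thiourea to a carbonyl oxygen.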